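The step is drawn here: `[Au+:1]<-1(<-[C:2](C)#[C:5]1c1cc(/C=N\Nc2nc3cccc(C)c3s2)cc(Br)c1[OH:4])<-[C:3]1N(C(C)=C(N1C)C)C>>[Au:1](<-[C:3]1N(C)C(=C(C)N1C)C)[c:5]1[c:2]([oH+:4]c2c1cc(cc2Br)/C=N\Nc1nc2c(c(ccc2)C)s1)C`.

At the far end of the drawing stands a benzothiazole bearing a methyl group, and its thiazole ring leads through a hydrazone arm to a benzene ring. That ring carries bromine, and the hydroxyl oxygen O4 sits on the ring carbon between the bromine-bearing carbon and the carbon bearing the alkyne. The alkyne runs from C5 on the ring to C2, which bears a methyl group, and both carbons are held side-on by Au1. At the start Au1 carries a tetramethyl imidazolylidene carbene. The neural network potential OrbMol v2 supplied both geometries and energies. As drawn, C2-O4 forms, and Au1-C2 breaks. The step is the attack of an ortho heteroatom on an aryl alkyne bound to gold. The final form holds a furan ring fused to the benzene ring, with Au1 on C5 and the proton still on O4. The complex is a singly charged cation, taken without a counterion.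

The forecaster saw the drawing, the kind of step, the method and a note on the starting form, and no number. The forecaster took the carbene for a strong, compact donor that kept the cationic metal attached while the side-on hold slipped toward C5, leaving C2 as the electron-poor end, with its methyl group helping to carry the charge. It regarded O4 as a weak nucleophile, drained by the ortho bromine and sharing its lone pair with the ring, and it noted how far the alkyne had to bend for the endo closure. The forecaster gave the distant hydrazone and benzothiazole arm only a slight role in spreading charge. With no base at hand the proton stayed on O4, and the forecaster judged that this acidic, strained oxonium gave back much of what the new carbon-oxygen bond and the furan ring earned, while the strong metal-carbon bond and the spread of charge into the ring repaid part of it. It therefore settled on a moderate barrier and a step close to thermoneutral, a little uphill. It reasoned that such balance pointed to a central saddle point, with the new bond partly made and the metal mostly slipped away from C2.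

OrbMol v2 imitates ωB97M-V/def2-TZVPD; a small network taught at that level on like steps corrected its electronic energies. Zero-point energy is left out of the electronic energies. Barriers are counted from the first minimum, as gas-phase electronic energy. The forward path takes a climb of 20.3 kcal/mol to the saddle point. The barrier rests on one initial conformer. The guess for the barrier, 15.0 kcal/mol, came out 5.3 kcal/mol too low. The second minimum sits 18.4 kcal/mol above the first. The guess for end minus start, 1.0 kcal/mol, came out 17.4 kcal/mol too low. The profile gives 1.9 kcal/mol for the reverse step. In one direction, forward or back, the barrier lies near the method's error. Counting zero-point energy, less than one kcal/mol is left of the reverse barrier.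

Turning to the bonds, C2-O4 is 1.84 Å at the top of the barrier and 1.56 Å in the final form. For C2-O4 in the transition state the guess was 1.95 Å, 0.11 Å too long. At the top of the barrier Au1-C2 reads 2.93 Å; it is 2.25 Å in the starting form and 3.02 Å in the final form. For Au1-C2 at the saddle point the guess was 2.75 Å, 0.18 Å too short. The angle Au1-C5-C2 is 75° in the starting form, 119° at the top of the barrier and 126° in the final form, and Au1-C5 moves from 2.22 Å through 2.07 Å at the top of the barrier to 2.05 Å. C5-C2 moves from 1.23 Å through 1.29 Å at the top of the barrier to 1.32 Å, and the angle C3-Au1-C5 passes from 180° at the top of the barrier to 179° in the final form. Only this one step of the cycle was computed.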